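Drawn as `CCO[C:7](=[O:6])[CH2:1][OH:2]>>CCO[C@@H:7]([OH:6])[CH:1]=[O:2]`, the reactant is ethyl glycolate: the ester carbon C7 has a double bond to O6 and a single bond to an ethoxy oxygen, and it is bonded directly to C1, a methylene carbon that bears H1, a second hydrogen and the hydroxyl group with O2 and H2. The class of this step gathers steps that start from one molecule, drawn from two public data sets and recomputed at one level, in each of which, as here, a carbon-hydrogen bond forms, a hydrogen-oxygen bond forms, a carbon-hydrogen bond breaks, a hydrogen-oxygen bond breaks, a carbon-oxygen single bond becomes a double bond and a carbon-oxygen double bond becomes a single bond. For the class it counts which bonds change and which of them share an atom, nothing else in the molecule; no member has more than 10 non-hydrogen atoms. Two bonds break in this step and two form, all four of them bonds to hydrogen. Both hydrogens start at the alcohol end of the molecule, on C1 and O2, and both are bound at the ester end in the product, on C7 and O6. C1-H1 breaks and C7-H1 forms. O2-H2 breaks and O6-H2 forms. C1-O2 rises to a double bond, and C7-O6 drops to a single bond. At the saddle point the reacting atoms C1, O2, H2, O6, C7 and H1 form a ring of six atoms. The product is a hemiacetal that carries an aldehyde group: C1 now bears O2 as its carbonyl oxygen and keeps one hydrogen, and C7 is a stereocentre that bears the former H1, a hydroxyl group, the ethoxy group and C1. One level throughout, B3LYP-D3(BJ)/def2-SVP, geometries and harmonic frequencies included; 298.15 K, an ideal gas at 1 atm; in this class one molecule passes through the saddle point; each barrier is taken from the minimum at the reactant end of the path. Zero-point energy, thermal enthalpy and entropy all change on the way up; the first two changes, and minus the temperature times the third, make the electronic barrier a free energy of activation. In free energy the barrier of this step reads 53.9 kcal/mol, in electronic energy 56.8 kcal/mol: they differ by the correction, -2.9 kcal/mol. Counted over 76 of the class's steps, the correction has a median of -3.2 kcal/mol; the middle four fifths reach from -4.3 kcal/mol to -2.5 kcal/mol; the step told here lies inside that range. For a further step of the class: its electronic barrier less 3.2 kcal/mol, margin 1.1 kcal/mol: enough in at least four of five counted steps. On this step the rule predicts 53.6 kcal/mol, the calculation finds 53.9 kcal/mol, 0.3 kcal/mol away, inside the margin.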